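Which bonds have to be made and which broken in `C=C[N:6]=[N+:9]=[N-:1].CC(=O)O[CH:8]=[C:3](C)C>>C=C[N:6]1[N:9]=[N:1][C:3](C)(C)[C@@H:8]1OC(C)=O`?

As drawn, from left to right, this step is a 1,3-dipolar cycloaddition of an azide to an alkene.

New on the product side are N6-C8 and N1-C3: two bonds form, and each joins a nitrogen of the azide to a carbon of the alkene. No pair of atoms comes apart. N6-N9 drops to a single bond, and C8-C3 drops to a single bond.

What are the two molecules on the left? One is vinyl azide, a chain of three nitrogens, N6, N9 and N1, with the vinyl group on N6; as drawn, N9 carries a formal positive charge and N1 a formal negative charge. The other is the acetate ester of an enol, in which C8 and C3 are the two carbons of the double bond.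

What sits at those two carbons? C8 bears one hydrogen and the acetate oxygen. C3 bears two methyl groups.

And what stands on the right? A single molecule, a triazoline: a five-membered ring of N6, N9, N1, C3 and C8, with a double bond between N9 and N1. It carries no formal charges, and C8 is drawn with a defined configuration.

Reaction energies are differences between the separate, relaxed molecules of the two sides; the geometries come from B3LYP-D3(BJ)/def2-SVP and stay the same at both levels; the energies are electronic, in the gas phase. This step's reaction energy is -24.6 kcal/mol at B3LYP/def2-SVP and -33.1 kcal/mol at B3LYP-D3(BJ)/def2-SVP; that is a shift of -8.5 kcal/mol. In this class, with 636 steps counted, the same change of level shifts the reaction energy by -7.5 kcal/mol in the median, by -9.2 kcal/mol to -6.0 kcal/mol in eight of ten; among those counted, this step lies inside that span. For a further step of this class, the reaction energy at B3LYP-D3(BJ)/def2-SVP is estimated as the one at B3LYP/def2-SVP less 7.5 kcal/mol, give or take 1.7 kcal/mol, as far as that span reaches from the median; the margin tells how well the one level can stand in for the other in this class, not how accurate either is. This step by the rule: -24.6 kcal/mol less 7.5 kcal/mol comes to -32.1 kcal/mol; the calculation at B3LYP-D3(BJ)/def2-SVP has -33.1 kcal/mol, 1.0 kcal/mol away, inside the margin.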